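Which groups stand on the reacting atoms in `O=[N+]([O-])c1cccc([N:3]=[N+:4]=[N-:9])c1.C[C:2]#[C:6]Br>>C[c:2]1[n:9][n:4][n:3](-c2cccc([N+](=O)[O-])c2)[c:6]1Br`?

The step drawn here, read from left to right, is a 1,3-dipolar cycloaddition of an azide to an alkyne.

What does the azide carry? The azide `[N-:9]=[N+:4]=[N:3]c1cccc([N+](=O)[O-])c1` is a benzene ring with two substituents in meta position to each other: a nitro group and the azide chain. Within that chain, N3 is joined to a carbon of the benzene ring, N4 stands in the middle, and N9 is the open end.

What does the alkyne carry? The alkyne `C[C:2]#[C:6]Br` has three carbons. C2 carries the methyl group and C6 carries the bromine.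

What stands on the product side? The two molecules have become one, `Cc1nnn(-c2cccc([N+](=O)[O-])c2)c1Br`. This product is a triazole, a five-membered ring of three nitrogens and two carbons, and the benzene ring with its nitro group is a substituent on one of those nitrogens.

Which bonds are new? Two bonds form, N3-C6 and N9-C2. The nitrogen that bears the benzene ring is joined to the carbon that bears the bromine, and the open end of the azide chain is joined to the carbon that bears the methyl group.

Which bonds are gone? No bond drawn on the left breaks. The double bonds N3-N4 and N4-N9 and the triple bond C6-C2 of the left side stand as ring bonds of the triazole on the right. The formal positive charge of N4 and the formal negative charge of N9 are absent from the right side.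

The comparison is of electronic energies in the gas phase; the geometries come from B3LYP-D3(BJ)/def2-SVP and stay the same at both levels; reaction energies are differences between the separate, relaxed molecules of the two sides.

For this step the calculation gives a reaction energy of -70.4 kcal/mol at B3LYP-D3(BJ)/def2-SVP and of -63.8 kcal/mol at B3LYP-D3(BJ)/def2-TZVP: the reaction energy shifts by +6.6 kcal/mol.

Among the 427 steps counted for this class, shifts run from +7.1 kcal/mol to +9.3 kcal/mol in eight cases of ten, with a median of +8.2 kcal/mol; among those counted, this step lies under that span.

For a further step of this class, its reaction energy at B3LYP-D3(BJ)/def2-SVP plus 8.2 kcal/mol stands for the one at B3LYP-D3(BJ)/def2-TZVP, give or take 1.1 kcal/mol, that span's farthest reach from its median; what the margin covers is the shift's spread among the counted steps, not the error of either level.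

Worked on this step, -70.4 kcal/mol plus 8.2 kcal/mol makes -62.2 kcal/mol; the calculation at B3LYP-D3(BJ)/def2-TZVP has -63.8 kcal/mol; the difference, 1.6 kcal/mol, is outside the margin.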